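`C[Si](C)(C)[C:5]1=[CH:10][C@@H:3]2[O:4][C:9](=O)[C@H:8]1[CH:11]=[CH:7]2`

The trimethylsilyl group sits on C5, and C5 is bonded directly to the bridgehead carbon C8. C8 carries the carbonyl carbon C9, and C9 is tied through the ring oxygen O4 to the other bridgehead, C3. Two double bonds complete the cage: C5 and C10 share one, with C10 on C3, and C11 and C7 share the other, with C11 on C8 and C7 on C3. Drawn out, the step is `C[Si](C)(C)[C:5]1=[CH:10][C@@H:3]2[O:4][C:9](=O)[C@H:8]1[CH:11]=[CH:7]2>>C[Si](C)(C)[c:5]1[cH:10][cH:3][cH:7][cH:11][cH:8]1.O=[C:9]=[O:4]`. The step drawn here, read from left to right, is a retro-Diels-Alder loss of carbon dioxide from the bicyclic adduct of a 2-pyrone and an alkyne. C8-C9 and C3-O4 are the two bonds that break. The bridge of O4 and C9 leaves with its carbonyl oxygen as carbon dioxide, and the six remaining carbons end up as a benzene ring bearing the silyl group.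

From these structures, a single transition state with no intermediate would be the natural forecast. The forecaster reasoned that such a cycloreversion would run in one stage. The forecaster judged C3-O4 to be the weaker and more polarizable of the two bonds. It expected the stretching of that bond to spread cationic character from C3 over the diene carbons. It reasoned that C8-C9 would stretch substantially only once C3-O4 had gone some distance. The forecaster concluded that C3-O4 would change ahead of C8-C9. The forecaster argued that the strong driving force should be set against the cost of stretching two sigma bonds, and that this would put the transition state in a central position. The forecaster thought that such a loss of carbon dioxide would need moderate heating, and it guessed a barrier to suit.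

Now the path itself. Barriers are counted from the minimum at the reactant end of the path; unless something else is named they are given in electronic energy, in the gas phase, at B3LYP-D3(BJ)/def2-SVP. By bond order is meant the Wiberg bond order in the IAO basis, by charge the IAO charge.

How many stages does the path have? The blind forecast that the path would run in one stage holds: the path has a single stage.

Where does the transition state lie? The transition state lies at 35% of the stretch of the path in which the bonds change. The blind forecast that the transition state would be central does not hold: judged by how far the bond changes have come at the transition state, 38% on average (under 40% early, over 60% late), the transition state is early; the per cent of the stretch says where it lies on the way, which is another measure.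

For the climb to that point, the calculation gives a barrier in electronic energy above the minimum at the reactant end of the path at ωB97M-V/def2-TZVP//B3LYP-D3(BJ)/def2-SVP in the gas phase that comes to 19.2 kcal/mol and a barrier in electronic energy above the minimum at the reactant end of the path at B3LYP-D3(BJ)/def2-SVP in the gas phase that comes to 13.9 kcal/mol. The blind forecast of 28.0 kcal/mol for the barrier in electronic energy above the minimum at the reactant end of the path at B3LYP-D3(BJ)/def2-SVP in the gas phase came out 14.1 kcal/mol too high.

Do C3-O4 and C8-C9 change together or one after the other? The blind forecast that C3-O4 would change before C8-C9 along the path holds: along the path C8-C9 lags behind C3-O4. C3-O4 is half changed at 35% of the stretch of the path in which the bonds change, and C8-C9 is half changed at 52% of that stretch.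

Look again at C8-C9 and C3-O4 on the way down: at 52% of the stretch of the path in which the bonds change the electronic energy at B3LYP-D3(BJ)/def2-SVP in the gas phase is 9.4 kcal/mol above the minimum at the reactant end of the path, with C8-C9 at 1.88 Å (bond order 0.45), C3-O4 at 2.08 Å (0.22). The same pair then comes up once more: at 95% of that stretch the energy is -23.6 kcal/mol, with C8-C9 at 2.33 Å (bond order 0.09), C3-O4 at 2.38 Å (0.02).

At 95% of that stretch the path is not yet at its end: the energy there lies 27.1 kcal/mol above the minimum at the product end of the path. The step comes with a -50.7 kcal/mol reaction energy in electronic energy between the minima at the two ends of the path at B3LYP-D3(BJ)/def2-SVP in the gas phase.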